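Start with what you can read off the drawings. The boron-nitrogen partner in both reactions is `[BH3-][NH2+]COC`, with three hydrogens on boron and two on nitrogen. The aldehyde is `COCCC=O` in the methoxymethyl member and `O=CCc1ncco1` in the oxazol-2-yl member. Here is the first reaction with its atoms labelled: `COC[NH2+:7][BH3-:8].COCC[CH:1]=[O:4]>>COC[NH:7][BH2:8].COCC[CH2:1][OH:4]`.

What has to happen? H8 leaves B8 and goes to C1, while H7 leaves N7 and goes to O4. Two bonds form, H8-C1 and H7-O4, and two break, B8-H8 and H7-N7. Where does the changed group sit? C1 carries a methylene, and the methoxymethyl or the oxazol-2-yl group stands on that methylene. No bond to that methylene forms or breaks.

What should the change do? The forecaster reasoned that the ether oxygen of the methoxymethyl group would sit too far off to affect C1 by much. It reasoned that the ring carbon between oxygen and nitrogen would pull electron density out of the methylene and leave C1 more positive. The forecaster argued that a more positive C1 should lower the barrier because the hydride moving onto C1 would control the rate. It thought that the ring nitrogen could also offer a lone pair to the other hydrogen on N7. The forecaster expected the oxazol-2-yl member to have the lower barrier, and the forecaster guessed a figure for the gap.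

The level is ωB97M-V/def2-TZVP//B3LYP-D3(BJ)/def2-SVP in the gas phase, the energies are given in electronic energy and a barrier is counted from the separated molecules, unless something else is named. The blind forecast that the oxazol-2-yl member would have the lower barrier holds: the barrier in electronic energy above the separated molecules at ωB97M-V/def2-TZVP//B3LYP-D3(BJ)/def2-SVP in the gas phase for the methoxymethyl member, 4.3 kcal/mol, is higher than that for the oxazol-2-yl member, 1.6 kcal/mol. How wide is the gap? The barrier in electronic energy above the separated molecules at ωB97M-V/def2-TZVP//B3LYP-D3(BJ)/def2-SVP in the gas phase of the oxazol-2-yl member lies 2.7 kcal/mol below that of the methoxymethyl member. On its size, the blind forecast of 1.5 kcal/mol for the gap by which the oxazol-2-yl member would lie below the other, both barriers taken in electronic energy above the separated molecules at ωB97M-V/def2-TZVP//B3LYP-D3(BJ)/def2-SVP in the gas phase, came out 1.2 kcal/mol too small, which counts as a hit.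

Now look inside each transition state. The charges are IAO charges and the bond orders are of Wiberg's kind, in the IAO basis, at B3LYP-D3(BJ)/def2-SVP. The changed group stands near C1. The bond to ask about next is H8-C1, beside B8-H8 at the other end of the same hydrogen. At the transition state of the methoxymethyl member, B8-H8 and H8-C1 are about equally far along, and at the transition state of the oxazol-2-yl member, B8-H8 and H8-C1 are about equally far along. How does H8-C1 stand against the bonds of H7 in the ring-bearing aldehyde? At the transition state of the oxazol-2-yl member, H7-O4 is less advanced than H8-C1, and at the transition state of the oxazol-2-yl member, H8-C1 is further along than H7-N7.

Then the other hydrogen: what of H7-O4 and H7-N7? H7-O4 and H7-N7 are about equally far along at the transition state of the methoxymethyl member, and H7-O4 and H7-N7 are about equally far along at the transition state of the oxazol-2-yl member. Now set the two breaking bonds against each other. B8-H8 is further along than H7-N7 at the transition state of the methoxymethyl member, and at the transition state of the oxazol-2-yl member, H7-N7 is less advanced than B8-H8.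

Where on the path do these saddle points stand? The transition state is central in both members. How evenly do the bonds change? You find a synchronicity of 0.88 at the transition state of the methoxymethyl member, beside a synchronicity of 0.83 at the transition state of the oxazol-2-yl member. The two members are about the same in the mean share of their change in bond order that the four forming and breaking bonds have made, the charge on H7, the charge on N7, the charge on H8, the charge on C1 and the charge on O4, all at the transition state. At boron you read B8 with a charge of -0.16 e at the transition state of the methoxymethyl member, beside B8 with a charge of -0.14 e at the transition state of the oxazol-2-yl member.

Where does the step end? The reaction energy in electronic energy between the separate, relaxed molecules of the two sides at ωB97M-V/def2-TZVP//B3LYP-D3(BJ)/def2-SVP in the gas phase for the oxazol-2-yl member, -27.9 kcal/mol, is lower than that for the methoxymethyl member, -24.6 kcal/mol. One last pair of barriers remains. The barrier in electronic energy above the separated molecules at B3LYP-D3(BJ)/def2-SVP in the gas phase for the methoxymethyl member, -4.2 kcal/mol, is higher than that for the oxazol-2-yl member, -6.8 kcal/mol.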